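In `O=[C:1]([N:3]=[N+:5]=[N-:8])[c:4]1cccc(-c2ccoc2)c1>>[N:8]#[N:5].O=[C:1]=[N:3][c:4]1cccc(-c2ccoc2)c1`, the carbonyl carbon C1 carries a doubly bonded oxygen, the azide nitrogen N3 and the ring carbon C4. The step drawn here, read from left to right, is a Curtius rearrangement. The reactant `[N-:8]=[N+:5]=[N:3][C:1](=O)[c:4]1cccc(-c2ccoc2)c1` is an acyl azide. Its azide group is a chain of three nitrogens, N3, N5 and N8, joined by two drawn double bonds. N3 is singly bonded to C1, N5 carries a formal positive charge and N8 carries a formal negative charge. C4 belongs to a six-membered benzene ring, and both ring positions next to C4 carry hydrogen. A furan ring stands meta to C4 on that benzene ring. This second ring is five-membered and holds one oxygen, and its point of attachment is separated from that oxygen by one ring carbon. The reacting atoms are C1, C4, N3, N5 and N8, and the bonds within the two rings stay as drawn. Two bonds break, C4-C1 and N3-N5, and one forms, C4-N3. The aryl group thus passes from carbon to nitrogen in the same step. With N3-N5 broken, N5 and N8 leave as dinitrogen, `[N:8]#[N:5]`, in which N5-N8 rises to a triple bond and neither atom carries a formal charge. C1-N3 rises to a double bond. In the isocyanate `O=[C:1]=[N:3][c:4]1cccc(-c2ccoc2)c1`, N3 bears C4 and a double bond to C1, and C1 bears two double bonds, one to oxygen and one to N3. Electronic energies in the gas phase, barriers from the reactant at its lowest located minimum; both levels on geometries from B3LYP-D3(BJ)/def2-SVP. From B3LYP-D3(BJ)/def2-SVP to B3LYP-D3(BJ)/def2-TZVP this step's barrier goes from 41.1 kcal/mol to 34.3 kcal/mol: by -6.8 kcal/mol. Its class, 203 steps computed alike, has a median of -5.7 kcal/mol for that change, with eight of ten from -6.8 kcal/mol to -5.2 kcal/mol: this step lies at the lower edge of that span. In eight of ten or more of these steps the class's median, added to the barrier at B3LYP-D3(BJ)/def2-SVP, gave the barrier at B3LYP-D3(BJ)/def2-TZVP to within 1.1 kcal/mol: on a next step of the class computed alike allow for that much. For this step too the sum came within the allowance: 35.4 kcal/mol, 1.1 kcal/mol from its barrier at B3LYP-D3(BJ)/def2-TZVP.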